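`C[C@H:6]1[O:7]C[C:2]1=O`

Student: If the geometries stay as they are and only the level of theory changes, how high is the barrier for this hydrogen shift each time?

Tutor: Begin with the ring of three atoms in which the bonds change at the saddle point: C6, C2 and H6. In the reactant `C[C@H:6]1[O:7]C[C:2]1=O` a four-membered ring holds C6, the oxygen O7, a methylene carbon and the carbonyl carbon C2. C6 carries a methyl group and the hydrogen H6, and it is bonded to both O7 and C2. The product `C[C-:6]=[O+:7]C[CH:2]=O` is an open chain. To get there, C6-C2 breaks, which opens the four-membered ring. C6-H6 breaks as well, and C2-H6 forms, so the hydrogen moves from C6 to its neighbour C2 and turns the ring ketone into an aldehyde end. C6 keeps its methyl group and O7, and the bond C6-O7 rises to a double bond, drawn with a negative formal charge on C6 and a positive one on O7. The whole step is `C[C@H:6]1[O:7]C[C:2]1=O>>C[C-:6]=[O+:7]C[CH:2]=O`.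

That leaves your question in three parts. How high is the barrier at the level that found the geometries? What do the other levels give as single points on the saddle point and the two minima? And how far does each of them move the number?

One convention comes before any energy: unless something else is named, an energy here is an electronic energy at B3LYP-D3(BJ)/def2-SVP in the gas phase, and a barrier is counted from the minimum at the reactant end of the path. At the geometry's own level the calculation gives a 58.4 kcal/mol barrier in electronic energy above the minimum at the reactant end of the path at B3LYP-D3(BJ)/def2-SVP in the gas phase.

Now the other levels, one functional after another. With the dispersion term left out, the calculation gives a 57.9 kcal/mol barrier in electronic energy above the minimum at the reactant end of the path at B3LYP/def2-SVP//B3LYP-D3(BJ)/def2-SVP in the gas phase. The next functional comes with its own basis set, and the calculation gives a 59.2 kcal/mol barrier in electronic energy above the minimum at the reactant end of the path at M06-2X/def2-TZVP//B3LYP-D3(BJ)/def2-SVP in the gas phase. The last functional yields a 58.9 kcal/mol barrier in electronic energy above the minimum at the reactant end of the path at ωB97M-V/def2-TZVP//B3LYP-D3(BJ)/def2-SVP in the gas phase.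

The reaction energies take the same order. At the geometry's own level the calculation gives a reaction energy of 46.6 kcal/mol in electronic energy between the minima at the two ends of the path at B3LYP-D3(BJ)/def2-SVP in the gas phase. Then comes a reaction energy of 45.8 kcal/mol in electronic energy between the minima at the two ends of the path at B3LYP/def2-SVP//B3LYP-D3(BJ)/def2-SVP in the gas phase. The calculation next gives a reaction energy of 45.7 kcal/mol in electronic energy between the minima at the two ends of the path at M06-2X/def2-TZVP//B3LYP-D3(BJ)/def2-SVP in the gas phase, and finally a reaction energy of 45.7 kcal/mol in electronic energy between the minima at the two ends of the path at ωB97M-V/def2-TZVP//B3LYP-D3(BJ)/def2-SVP in the gas phase.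

Now the shifts of the barrier, in that order again. According to the calculation, going from B3LYP-D3(BJ)/def2-SVP to B3LYP/def2-SVP//B3LYP-D3(BJ)/def2-SVP, in electronic energy in the gas phase, moves the barrier, counted from the minimum at the reactant end of the path, by 0.5 kcal/mol, which counts as about the same. Likewise, going from B3LYP-D3(BJ)/def2-SVP to M06-2X/def2-TZVP//B3LYP-D3(BJ)/def2-SVP, in electronic energy in the gas phase, moves the barrier, counted from the minimum at the reactant end of the path, by 0.7 kcal/mol, which counts as about the same. For the last level, going from B3LYP-D3(BJ)/def2-SVP to ωB97M-V/def2-TZVP//B3LYP-D3(BJ)/def2-SVP, in electronic energy in the gas phase, moves the barrier, counted from the minimum at the reactant end of the path, by 0.4 kcal/mol, which counts as about the same.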